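`n1[c:3](-[c:6]2[cH:5]cccc2O)[n:4](-[c:7]2[cH:8]ccc[c:9]2Cl)[n:1]c1-c1c(cc(cc1)C(F)(F)F)O`
`C1CCCCN1NC(=O)c1[n:17][c:13](-[c:10]2[c:12](cc(c[cH:16]2)Cl)[Cl:15])[c:14](-[c:11]2ccc(Cl)cc2)o1`

Start with the rings. A central five-membered ring holds three nitrogens and two carbons, and three benzene rings hang directly off it, one through each carbon and one through N4. The benzene ring on N4 carries a chlorine, the one on C3 carries a hydroxy group, and the third carries a hydroxy group and a trifluoromethyl group. That is case A: `n1[c:3](-[c:6]2[cH:5]cccc2O)[n:4](-[c:7]2[cH:8]ccc[c:9]2Cl)[n:1]c1-c1c(cc(cc1)C(F)(F)F)O`.

The second molecule is built on a five-membered ring with one oxygen, one nitrogen and three carbons. Benzene rings sit on the neighbouring carbons C13 and C14. The remaining ring carbon, between the oxygen and N17, carries an amide whose nitrogen is bonded to the nitrogen of a saturated six-membered ring. The benzene ring on C14 has one chlorine opposite the join, and the one on C13 has two chlorines. That is case B: `C1CCCCN1NC(=O)c1[n:17][c:13](-[c:10]2[c:12](cc(c[cH:16]2)Cl)[Cl:15])[c:14](-[c:11]2ccc(Cl)cc2)o1`.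

Each shows the passage of two joined aromatic rings through one plane. Both axes run from a benzene ring to a five-membered ring, and the atoms flanking them pair up the same way in the two drawings. What differs at the axis is its five-membered end: a nitrogen, N4, in case A and a carbon, C13, in case B. Both geometries and energies rest on OrbMol v2, a neural network potential.

Case A first. C8 and C9 are both bonded to C7, while N1 and C3 are both bonded to N4. Around N4-C7 of case A, N1 is bare, C3 bears an aryl ring, C8 bears a hydrogen and C9 bears a chlorine. Going through the plane brings C3 of case A past C8 and N1 past C9. The twist of one ring against the other of case A goes from about 70° in the first minimum to 10° in the transition state and to about 75° in the second minimum. C5 belongs to the benzene ring hanging from C3 and is bonded to C6; the hydroxy group on that ring sits on the other carbon beside C6. At the transition state, where C3 of case A meets C8, C5···H8 is down to 2.26 Å. The potential aims to copy ωB97M-V/def2-TZVPD. The group joined through C3-C6 of case A turns as well. Gas-phase electronic energy is meant, measured from the first minimum. The path crests at a saddle point 15.6 kcal/mol above the start for case A. One starting conformer of each molecule was followed. End minus start of case A is 0.5 kcal/mol, too little to call one the lower. Each molecule has one computed saddle point here, and more may exist.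

Now case B. C12 and C16 are both bonded to C10, while C14 and N17 are both bonded to C13. Around C10-C13 of case B, C12 bears a chlorine, C16 bears a hydrogen, C14 bears an aryl ring and N17 is bare. At the transition state C12 of case B faces N17 and C16 faces C14. The twist about C10-C13 of case B moves from about 70° through 1° at the transition state to about 75°. Cl15 is the chlorine on C12, and N17 is the one nitrogen of the five-membered ring. At the saddle point, where C12 of case B meets N17, Cl15···N17 is down to 2.92 Å. On the ring that starts at C11, both carbons beside C11 carry hydrogens. The group joined through C14-C11 of case B turns as well. Here the climb comes to a 7.2 kcal/mol barrier for case B. End minus start of case B comes to 0.0 kcal/mol, and the two count as level. The molecules differ in more than the groups beside the axis. Last step in these notes: line up the two summits. Case A has the higher barrier, 8.4 kcal/mol above that of case B.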